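`C=C/[CH:4]=[N+:7](/C)[O-:3].C[C:2]#[CH:9]>>C=C[C@@H:4]1[N:7](C)[O:3][C:2](C)=[CH:9]1`

`C/[N+:7]([O-:3])=[CH:4]/C1CC1.C[C:2]#[CH:9]>>C[N:7]1[O:3][C:2](C)=[CH:9][C@H:4]1C1CC1`

The two reactions drawn here belong to one class: read from left to right, each is a 1,3-dipolar cycloaddition of a nitrone to an alkyne.

Both reactions share one alkyne, propyne, in which C2 carries a methyl group and C9 carries a hydrogen. They also share one nitrone core, in which C4 is double-bonded to the positively charged N7, and N7 carries a methyl group and the negatively charged O3. Two bonds form in each reaction: C4-C9 joins the carbon end of the nitrone to the terminal alkyne carbon, and O3-C2 joins the oxygen end to the methyl-bearing alkyne carbon. No bond breaks. C4-N7 drops to a single bond, and C9-C2 becomes a double bond. The one group that is changed sits on C4, an atom that takes one of the new bonds. The vinyl member carries a vinyl group there, and the cyclopropyl member carries a cyclopropyl group, a three-membered carbon ring attached through one of its carbons. Each product is a neutral five-membered ring running through O3, N7, C4, C9 and C2, with methyl groups on N7 and C2. In each product C4 is a stereocentre that bears the member's own group.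

The two barriers have the same kind of zero: the separated molecules; no lower barrier is named where the two lie within 1.0 kcal/mol; the geometries come from the gas phase for both media; all barriers here are electronic energies from one level, B3LYP-D3(BJ)/def2-SVP.

The vinyl member comes to a barrier of 11.7 kcal/mol in the gas phase, the cyclopropyl member to one of 9.5 kcal/mol; the cyclopropyl member's is the lower by 2.2 kcal/mol.

In a conductor-like polarizable continuum model of acetonitrile, the vinyl member has a barrier of 15.9 kcal/mol and the cyclopropyl member one of 14.0 kcal/mol: the cyclopropyl member has the lower barrier, by 1.9 kcal/mol.

Set against the gas phase, the conductor-like model of acetonitrile moves the vinyl member's barrier by +4.2 kcal/mol and the cyclopropyl member's by +4.5 kcal/mol; taken as the cyclopropyl member's barrier less the vinyl member's, the gap is -2.2 kcal/mol in the gas phase and -1.9 kcal/mol in the conductor-like model of acetonitrile, a move of 0.3 kcal/mol.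

Over 438 counted pairs, made of 420 reactions of this class, the median size of a barrier's move is 4.0 kcal/mol, that of a gap's move 0.4 kcal/mol; 0.9 kcal/mol or less is the move of eight gaps in ten; taken over the 285 pairs whose gap is called in the gas phase: the same order in the conductor-like model of acetonitrile in 244, the other order in 2, too close to call in 39; the class's count takes in this pair too.

With a further pair of the class in view, the gap in the gas phase carries over to the conductor-like model of acetonitrile as it is, within 0.9 kcal/mol in eight cases of ten; a single barrier is another matter: its median move, 4.0 kcal/mol, is at least twice the gap's, 0.4 kcal/mol; none of these numbers says how accurate the continuum model is.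

Worked on this pair: a move of 0.3 kcal/mol, within the allowance of 0.9 kcal/mol; the cyclopropyl member has the lower barrier in the gas phase and in the conductor-like model of acetonitrile alike: the order holds.

How often such an estimate holds was counted on some computed cases of the class; for further cases it may hold less often.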